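The bonds to make and break stand in this step: `FC[C:9](CF)=[O+:3][O-:8]>>FC[C:9]1(CF)[O:8][O:3]1`. C9-O8 forms. C9-O3 drops to a single bond. O3 and O8 are bonded to each other on both sides as drawn. C9 carries two fluoromethyl groups throughout, and it goes from three neighbours to four. In `[O-:8][O+:3]=[C:9](CF)CF`, O3 bears the formal plus charge and O8 the formal minus charge. In `FCC1(CF)OO1`, both formal charges are gone and a three-membered ring stands in their place.

As drawn, from left to right, this step is a closure of a carbonyl oxide to a dioxirane.

Now the geometries. The saddle point and the minima on both sides were optimised at B3LYP-D3(BJ)/def2-SVP, in gas phase. Every other level I use is a single point on those geometries. I have two questions. How high is the saddle point at the geometry's own level? And how far does that number differ from level to level?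

I fix the convention before I touch an energy. Unless something else is named, an energy here is an electronic energy at B3LYP-D3(BJ)/def2-SVP in the gas phase, and a barrier is counted from the reactant at its lowest located minimum.

I start at home. The climb to the saddle point comes out as a barrier of 21.5 kcal/mol in electronic energy above the reactant at its lowest located minimum at B3LYP-D3(BJ)/def2-SVP in the gas phase. For the whole step I take a reaction energy of -22.1 kcal/mol in electronic energy between the separate, relaxed molecules of the two sides at B3LYP-D3(BJ)/def2-SVP in the gas phase.

Next I remove the dispersion term. What does the barrier come to now? The calculation has a barrier of 21.6 kcal/mol in electronic energy above the reactant at its lowest located minimum at B3LYP/def2-SVP//B3LYP-D3(BJ)/def2-SVP in the gas phase. The whole step stands at a reaction energy of -22.2 kcal/mol in electronic energy between the separate, relaxed molecules of the two sides at B3LYP/def2-SVP//B3LYP-D3(BJ)/def2-SVP in the gas phase. I note the shift: at B3LYP-D3(BJ)/def2-SVP, in electronic energy, the D3(BJ) dispersion term moves the barrier, counted from the reactant at its lowest located minimum, by 0.1 kcal/mol, which counts as about the same.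

I move on to another functional with the same basis set. What now? The saddle point carries a barrier of 22.4 kcal/mol in electronic energy above the reactant at its lowest located minimum at ωB97X-D/def2-SVP//B3LYP-D3(BJ)/def2-SVP in the gas phase. The step comes to a reaction energy of -26.4 kcal/mol in electronic energy between the separate, relaxed molecules of the two sides at ωB97X-D/def2-SVP//B3LYP-D3(BJ)/def2-SVP in the gas phase. I note this shift too: in electronic energy in the gas phase, the change from B3LYP-D3(BJ)/def2-SVP to ωB97X-D/def2-SVP//B3LYP-D3(BJ)/def2-SVP moves the barrier, counted from the reactant at its lowest located minimum, by 0.9 kcal/mol, which counts as about the same.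

One level remains, with a new functional and a new basis set at once. What does it give? I arrive at a barrier of 19.0 kcal/mol in electronic energy above the reactant at its lowest located minimum at ωB97M-V/def2-TZVP//B3LYP-D3(BJ)/def2-SVP in the gas phase. For the step I write down a reaction energy of -26.8 kcal/mol in electronic energy between the separate, relaxed molecules of the two sides at ωB97M-V/def2-TZVP//B3LYP-D3(BJ)/def2-SVP in the gas phase. I close with the shift: in electronic energy in the gas phase, the change from B3LYP-D3(BJ)/def2-SVP to ωB97M-V/def2-TZVP//B3LYP-D3(BJ)/def2-SVP lowers the barrier, counted from the reactant at its lowest located minimum, by 2.5 kcal/mol.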